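`C[c:6]1[cH:8][cH:5]c(=O)o[cH:4]1.c1ccc([C:9]#[CH:2])nc1>>C[C:6]1=[CH:8][C@H:5]2C(=O)O[C@@H:4]1[C:9](c1ccccn1)=[CH:2]2`

`C[c:6]1[cH:8][cH:5]c(=O)o[cH:4]1.CC(C)(C)[C:9]#[CH:2]>>CC(C)(C)[C:9]1=[CH:2][C@@H:5]2C(=O)O[C@H:4]1[C:6](C)=[CH:8]2`

The two reactions drawn here belong to one class: read from left to right, each is a Diels-Alder reaction of a 2-pyrone with an alkyne.

Same in both: the pyrone, a six-membered ring with one ring oxygen, a carbonyl carbon beside that oxygen, and a methyl group. Walking round the ring, C4 is bonded to the ring oxygen, then come C6 (with the methyl), C8 and C5, and C5 is bonded to the carbonyl carbon. Also the same: the partner is a terminal alkyne, with hydrogen on C2 and a substituent on C9.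

Two bonds form in both reactions: C5-C2 and C4-C9. Nothing drawn breaks. C8-C6 rises to a double bond. C5-C8 drops to a single bond, and so does C6-C4. C2-C9 is a double bond in the product.

The one change is the group on C9. In the 2-pyridyl member it is a pyridine ring, joined to C9 through the ring carbon beside the ring nitrogen. In the tert-butyl member it is a carbon carrying three methyl groups. Either way, the group sits directly on a reacting atom, the one that gains the new bond to C4.

Each product is a bridged bicyclic lactone. Its bridgeheads are C4 and C5, linked three ways: through the ring oxygen and carbonyl carbon, through C6 and C8, and through C9 and C2.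

Which barrier is the lower is said only for gaps over 1.0 kcal/mol; the numbers compared are electronic energies in the gas phase; no structure is optimised anew for either level: the geometries are those of B3LYP-D3(BJ)/def2-SVP; for either member a barrier is the height above the separated molecules.

The 2-pyridyl member's barrier stands at 24.7 kcal/mol and the tert-butyl member's at 30.8 kcal/mol at B3LYP/def2-SVP; between the two lies a gap of 6.1 kcal/mol, the 2-pyridyl member being the lower.

At B3LYP-D3(BJ)/def2-SVP one finds a barrier of 14.7 kcal/mol for the 2-pyridyl member and of 19.7 kcal/mol for the tert-butyl member: the 2-pyridyl member has the lower barrier, by 5.0 kcal/mol.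

From B3LYP/def2-SVP to B3LYP-D3(BJ)/def2-SVP the 2-pyridyl member's barrier moves by -10.0 kcal/mol and the tert-butyl member's by -11.1 kcal/mol; the gap, the tert-butyl member's barrier less the 2-pyridyl member's, goes from +6.1 kcal/mol to +5.0 kcal/mol: a move of 1.1 kcal/mol.

Taking the counted pairs of the class together, 533 pairs of 315 reactions, by size, the median move is 9.3 kcal/mol for a barrier and 0.9 kcal/mol for a gap, and eight gaps of ten move by 2.0 kcal/mol or less; the order that is called at B3LYP/def2-SVP, in 329 pairs, stands at B3LYP-D3(BJ)/def2-SVP in 238, is turned round in 6 and is too close to call in 85; the count takes in this pair too.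

Where a further pair of the class comes in, take the gap at B3LYP/def2-SVP as the estimate of the gap at B3LYP-D3(BJ)/def2-SVP, usually to within 2.0 kcal/mol; a barrier by itself moves by 9.3 kcal/mol in the median, at least twice as far as a gap (0.9 kcal/mol); the 2.0 kcal/mol comes from the spread of the gaps' moves and says nothing of the error of either level.

This pair's own move of the gap, 1.1 kcal/mol, lies within the 2.0 kcal/mol that covers eight cases of ten; the order of the two holds, with the 2-pyridyl member the lower at B3LYP/def2-SVP as at B3LYP-D3(BJ)/def2-SVP.

How often such an estimate holds was counted on some computed cases of the class; for further cases it may hold less often.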